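`C/[N:3]=[C:7](/O)[C:2](N)=[CH2:5]`

A: One bond has to be made, C5-N3, between the methylene carbon and the imine nitrogen. Take `C/[N:3]=[C:7](/O)[C:2](N)=[CH2:5]>>C[N:3]1[CH2:5][C:2](N)=[C:7]1O` as the map. C5-N3 closes a ring of four atoms: N3, C5, C2 and C7.

B: And the bonds already there?

A: C2-C5 drops to a single bond. C7-C2 rises to a double bond. C7-N3 drops to a single bond. Nothing breaks outright.

B: What is changed between the two cases?

A: The group on C2. The amino member is `[CH2:5]=[C:2](N)/[C:7](O)=[N:3]\C`, and the hydroxy member is `[CH2:5]=[C:2](O)/[C:7](O)=[N:3]\C`. C2 is one of the four ring atoms. It takes no part in the new bond itself, and it is bonded directly to C5 and to C7.

B: Then the open questions. Does the barrier move when nitrogen is exchanged for oxygen on C2? Does C5, the neighbour that bonds to N3, carry a different charge at the saddle point? Does the ring product end at a different energy?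

A: The barrier needs a convention to begin with: what follows is electronic energy at ωB97M-V/def2-TZVP on geometries from B3LYP-D3(BJ)/def2-SVP in the gas phase wherever nothing else is named, with each barrier counted from the minimum at the reactant end of the path. With that settled, the calculation gives that the barrier in electronic energy above the minimum at the reactant end of the path at ωB97M-V/def2-TZVP//B3LYP-D3(BJ)/def2-SVP in the gas phase of the hydroxy member and that of the amino member lie 0.1 kcal/mol apart, which counts as about the same.

B: Now the transition states. Which terms are we using for bonds and charges?

A: Here by bond order is meant the Wiberg bond order in the IAO basis, by charge the IAO charge, at B3LYP-D3(BJ)/def2-SVP.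

B: C5-N3 is the only new bond. How far has it come, and what sits on N3?

A: By the calculation, the two members are about the same in the share of its change in bond order that C5-N3 has made and the charge on N3, all at the transition state.

B: And where on the path does the saddle point lie?

A: The calculation finds that the transition state is central in both members.

B: C5 is next to the varied group. What charge does it bear?

A: According to the calculation, the charge on C5 at the transition state of the amino member, -0.21 e, is more positive than that at the transition state of the hydroxy member, -0.24 e.

B: That leaves the end of the step, the four-membered ring `CN1CC(N)=C1O` against `CN1CC(O)=C1O`. Where does each land?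

A: The calculation gives that the reaction energy in electronic energy between the minima at the two ends of the path at ωB97M-V/def2-TZVP//B3LYP-D3(BJ)/def2-SVP in the gas phase for the amino member, 29.0 kcal/mol, is higher than that for the hydroxy member, 26.4 kcal/mol.

B: One check remains, the climb on the geometry's own footing. What comes out for each?

A: For the one the calculation gives a barrier of 64.8 kcal/mol in electronic energy above the minimum at the reactant end of the path at B3LYP-D3(BJ)/def2-SVP in the gas phase for the amino member.

B: And for its partner?

A: There the calculation gives a barrier of 64.3 kcal/mol in electronic energy above the minimum at the reactant end of the path at B3LYP-D3(BJ)/def2-SVP in the gas phase for the hydroxy member.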